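As drawn, the starting molecule `C[C@H]1C[C@@]2(N)O[C@]12C` is a small fused bicycle with single bonds only. It has a four-membered carbon ring that shares one edge with a three-membered ring holding the oxygen, an epoxide. With labels it reads `C[C@H:2]1[CH2:1][C@@:6]2(N)[O:7][C@@:3]21C`. The carbon ring is made of C1, C2, C3 and C6. C1 is a plain methylene. C2 carries a methyl group and one hydrogen. C3 carries a methyl group, and C6 carries the amino group. The oxygen O7 bridges C3 and C6, the two carbons at the shared edge.

Our convention, and no finding, settles which of several like atoms carries a label into the next step; apart from that an atom keeps its label through the whole chain. From the first structure to the last, by the labels: C3-C1 is there at the end and was not at the start; C6-C3, C2-C1 and C3-O7 were there at the start and are not at the end.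

In which step does each of these changes fall? What does the molecule between the two steps look like? And how high is each saddle point?

The first step is told whole, from its reactant on. In step 1 C6-C3 and C2-C1 break. These are two opposite sides of the carbon ring, and one of them is also the carbon-carbon edge of the epoxide. With both gone, neither ring is left. The product is `C=C(N)O/C(C)=C/C`, with labels `C/[CH:2]=[C:3](\C)[O:7][C:6](N)=[CH2:1]`. It is an open chain. O7 is bonded to both of its carbons, C6 and C3, and it is the only link between the two parts of the molecule. On one side C6-C1 rises to a double bond, with the amino group on C6 and C1 as a terminal methylene. On the other side C3-C2 rises to a double bond, with a methyl group on each of its carbons. The oxygen sits between two carbon-carbon double bonds.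

What does the saddle point look like? The reacting atoms form a ring of four atoms there. The two breaking bonds show lengths of 2.34 Å for C6-C3 and 1.98 Å for C2-C1 at the saddle point of step 1. On what the next numbers mean: the bond orders are of Wiberg's kind, in the IAO basis and the charges are IAO charges, at B3LYP-D3(BJ)/def2-SVP on the data set's geometries. The calculation finds a C6-C3 bond order of 0.15 at the saddle point of step 1 and a C2-C1 bond order of 0.55. The two ring bonds that stay show a C6-C1 bond order of 1.37 and a C3-C2 bond order of 1.28.

What does this step cost? What is given here are electronic energies, without zero-point or thermal corrections, at B3LYP-D3/TZVP in the gas phase, and a barrier counts from the molecule before its step, optimised on its own. A trained classifier tied each saddle point to its reaction in the RGD1 data set, which reports no path followed from any of them at a DFT level; the energies, at B3LYP-D3/TZVP, are the set's own; bond orders and charges are ours, at B3LYP-D3(BJ)/def2-SVP on its geometries. The data set lists step 1 in the opposite direction: there the side told here as the reactant is listed as the product, and the barrier told here is counted from the data set's own energies of the saddle point and of that side. The ring opening comes with a barrier of 54.6 kcal/mol for step 1. Beside it stands a reaction energy of -14.8 kcal/mol for step 1. The way back has a reverse barrier of 69.4 kcal/mol for step 1.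

The reactant of the second step is `[CH2:1]=[C:6](N)[O:7]/[C:3](C)=[CH:2]/C`. In it C1 is bonded to C6, C6 to O7, and O7 to C3. In step 2 C3-C1 forms and C3-O7 breaks. The product is `C/C=C(\C)CC(N)=O`, with labels `C/[CH:2]=[C:3](\C)[CH2:1][C:6](N)=[O:7]`. C3 has changed its neighbour: it is bonded to the methylene C1, where the reactant had it on O7. C6-O7 rises to a double bond, and C6-C1 drops to a single bond. C6 carries the carbonyl oxygen O7 and the amino group; that is a primary amide. The methylene C1 stands between the amide carbon and C3. The double bond with its two methyl groups is drawn as in the reactant. Reactant and product are both open chains.

At the saddle point the reacting atoms form a ring of four atoms here too. The forming and the breaking bond show lengths of 2.18 Å for C3-C1 and 1.84 Å for C3-O7 at the saddle point of step 2. The optimised structure has a C3-C1 bond order of 0.42 and a C3-O7 bond order of 0.47. Next to them stand a C6-O7 bond order of 1.34 and a C6-C1 bond order of 1.21. This shift of C3 from oxygen to carbon carries a barrier of 58.7 kcal/mol for step 2. Its companion is a reaction energy of -32.5 kcal/mol for step 2. For the way back there is a reverse barrier of 91.2 kcal/mol for step 2.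

That is the last structure, and the two steps can be set side by side. No number here says that a molecule would take this road. Each step stands in the data set as an entry of its own, and we have laid them end to end: one entry's product is the next entry's reactant, and its energies in the two entries agree within 0.05 kcal/mol. On the barriers: step 2 has the largest barrier, 58.7 kcal/mol, which is also the largest rise to any later saddle point: judged by electronic energy, it is the slowest step of this chain. The slowest step of this chain is not its highest point: step 2 has the largest barrier, and the highest point is the saddle point of step 1. On one common scale: step 2's barrier, 58.7 kcal/mol, is counted from the product of step 1, which lies 14.8 kcal/mol below the starting molecule: so the saddle point of step 2 lies 43.9 kcal/mol above the starting molecule. At the amide: this chain ends 47.3 kcal/mol below the starting molecule. And at the top: no point of this chain lies higher than the saddle point of step 1, 54.6 kcal/mol above the starting molecule.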